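In `O=[C:2]=[CH:5]Cl.C[Si](C)(C)OC[CH:3]=[O:1]>>C[Si](C)(C)OC[C@@H:3]1[C@@H:5](Cl)[C:2](=O)[O:1]1`, the ketene has its doubly bonded oxygen on C2, and its neighbour C5 carries a chlorine and a hydrogen. In the aldehyde, C3 carries O1 and a hydrogen. Next to C3 stands a methylene group, and the oxygen on that group carries the trimethylsilyl group. The product is drawn with a four-membered ring. Two new bonds form, C5-C3 and C2-O1, and C5-C2 and C3-O1 each drop to a single bond. As drawn, from left to right, this step is a [2+2] cycloaddition of a ketene with a carbonyl compound to a beta-lactone.

From these structures the forecaster reasoned that the chlorine on C5 should make the ketene more electrophilic and lower the barrier. The forecaster thought the aldehyde oxygen would be a poor nucleophile, and it reasoned that the crossed approach of the partners would demand activation. The forecaster judged that trading two pi bonds for two sigma bonds would release energy. It expected the four-membered ring to hold part of that gain back.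

Now for the height of the climb. What follows is electronic energy at ωB97M-V/def2-TZVP on geometries from B3LYP-D3(BJ)/def2-SVP in the gas phase wherever nothing else is named, with each barrier counted from the separated molecules. The calculation finds a 14.6 kcal/mol barrier in electronic energy above the separated molecules at ωB97M-V/def2-TZVP//B3LYP-D3(BJ)/def2-SVP in the gas phase. On the height of that climb: the blind forecast of 30.0 kcal/mol for the barrier in electronic energy above the separated molecules at ωB97M-V/def2-TZVP//B3LYP-D3(BJ)/def2-SVP in the gas phase lies 15.4 kcal/mol over the calculated value.

A synthetic chemist thinks in free energy, and the road there runs through several terms. Zero-point energy is the energy of vibration that every molecule keeps even in its lowest state. With that term included, the step shows a 16.4 kcal/mol barrier in electronic energy with zero-point energy above the separated molecules at ωB97M-V/def2-TZVP//B3LYP-D3(BJ)/def2-SVP in the gas phase. Enthalpy comes next, with a 15.7 kcal/mol barrier in enthalpy above the separated molecules at ωB97M-V/def2-TZVP//B3LYP-D3(BJ)/def2-SVP in the gas phase. Free energy brings a 29.2 kcal/mol barrier in free energy (harmonic, 1 atm) above the separated molecules at ωB97M-V/def2-TZVP//B3LYP-D3(BJ)/def2-SVP in the gas phase. Treating the low modes after Grimme gives a 30.1 kcal/mol barrier in free energy (low modes after Grimme, 1 atm) above the separated molecules at ωB97M-V/def2-TZVP//B3LYP-D3(BJ)/def2-SVP in the gas phase. The other standard state comes with two values of its own: a 27.3 kcal/mol barrier in free energy (harmonic, 1 M) above the separated molecules at ωB97M-V/def2-TZVP//B3LYP-D3(BJ)/def2-SVP in the gas phase and a 28.2 kcal/mol barrier in free energy (low modes after Grimme, 1 M) above the separated molecules at ωB97M-V/def2-TZVP//B3LYP-D3(BJ)/def2-SVP in the gas phase.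

Now keep the geometries and change the method. On the geometries optimised at B3LYP-D3(BJ)/def2-SVP, the saddle point's and those of the minima on both sides, the barrier in electronic energy above the separated molecules in the gas phase comes to 10.3 kcal/mol at B3LYP-D3(BJ)/def2-SVP, 15.8 kcal/mol at M06-2X/def2-TZVP, 14.3 kcal/mol at ωB97X-D/def2-SVP and 14.6 kcal/mol at ωB97M-V/def2-TZVP. Each of two methods can also be held against the one that made the geometries. Going from B3LYP-D3(BJ)/def2-SVP to M06-2X/def2-TZVP//B3LYP-D3(BJ)/def2-SVP, in electronic energy in the gas phase, raises the barrier, counted from the separated molecules, by 5.5 kcal/mol, and going from B3LYP-D3(BJ)/def2-SVP to ωB97X-D/def2-SVP//B3LYP-D3(BJ)/def2-SVP, in electronic energy in the gas phase, raises the barrier, counted from the separated molecules, by 4.0 kcal/mol.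

Two solvents come last, each in two models. Going from the gas phase to a conductor-like polarizable continuum model of acetonitrile at B3LYP-D3(BJ)/def2-SVP, in electronic energy, raises the barrier, counted from the separated molecules, by 1.4 kcal/mol, and going from the gas phase to the SMD (solvation model based on density) continuum model of acetonitrile at B3LYP-D3(BJ)/def2-SVP, in electronic energy, moves the barrier, counted from the separated molecules, by 0.5 kcal/mol, which counts as about the same. Going from the gas phase to a conductor-like polarizable continuum model of toluene at B3LYP-D3(BJ)/def2-SVP, in electronic energy, moves the barrier, counted from the separated molecules, by 0.8 kcal/mol, which counts as about the same, and going from the gas phase to the SMD (solvation model based on density) continuum model of toluene at B3LYP-D3(BJ)/def2-SVP, in electronic energy, moves the barrier, counted from the separated molecules, by 0.2 kcal/mol, which counts as about the same.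

What remains is where the step leads, the beta-lactone. The path shows a reaction energy of -35.5 kcal/mol in electronic energy between the minima at the two ends of the path at ωB97M-V/def2-TZVP//B3LYP-D3(BJ)/def2-SVP in the gas phase. The same ends show a reaction energy of -32.6 kcal/mol in electronic energy between the minima at the two ends of the path at B3LYP-D3(BJ)/def2-SVP in the gas phase. The two sides show a reaction energy of -41.0 kcal/mol in electronic energy between the separate, relaxed molecules of the two sides at ωB97M-V/def2-TZVP//B3LYP-D3(BJ)/def2-SVP in the gas phase. The blind forecast of -28.0 kcal/mol for the reaction energy in electronic energy between the separate, relaxed molecules of the two sides at ωB97M-V/def2-TZVP//B3LYP-D3(BJ)/def2-SVP in the gas phase lies 13.0 kcal/mol over the calculated value.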